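Read the drawing first and believe nothing else yet. `CC[C:8](=[O:2])/[C:5](Cl)=[C:7](/C)[O:4][SiH3:1]>>CC/[C:8]([O:2][SiH3:1])=[C:5](\Cl)[C:7](C)=[O:4]` On the left, the silyl group sits on O4, and O4 is bonded to C7, which carries a methyl group. C7 is double-bonded to C5, and C5 bears the chlorine. C5 is joined to C8, which carries an ethyl group and the carbonyl oxygen O2. On the right, the silyl group sits on O2 and C7 is the carbonyl carbon. Which bonds must change? O2-Si1 forms and O4-Si1 breaks. The drawing demands more than that: C8-C5 rises to a double bond, and so does C7-O4, while O2-C8 and C5-C7 each drop to a single bond. As drawn, from left to right, this step is a 1,5-shift of a silyl group between the two oxygens of a silyl enol ether of a 1,3-dicarbonyl compound.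

The forecaster reasoned that silicon would become five-coordinate, with one oxygen arriving while the other stayed attached. It assumed that the two oxygens would be nearly equivalent, and it expected the transition state to sit at the midpoint. The forecaster concluded that neither bond change would lead, and that forming and breaking would run together. It reasoned that a small silyl group should accommodate the geometry at silicon well, and it guessed a barrier from that picture. The forecaster expected a single smooth stage through one transition state, with no intermediate on the way.

Now the calculation has to answer for each of these. The level is B3LYP-D3(BJ)/def2-SVP in the gas phase and the energies are given in electronic energy, unless something else is named; a barrier is counted from the minimum at the reactant end of the path. By bond order is meant the Wiberg bond order in the IAO basis, by charge the IAO charge.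

Take Si1: how far from it do O2 and O4 stand? 2% into the stretch of the path in which the bonds change, the electronic energy at B3LYP-D3(BJ)/def2-SVP in the gas phase stands at 0.3 kcal/mol above the minimum at the reactant end of the path; O2-Si1 is 2.27 Å long (bond order 0.19), O4-Si1 is 1.74 Å long (0.67).

Where does the transition state lie? The transition state lies at 53% of the stretch of the path in which the bonds change. How far have the bond changes come there? The blind forecast that the transition state would be central holds: judged by how far the bond changes have come at the transition state, 51% on average (under 40% early, over 60% late), the transition state is central; the per cent of the stretch says where it lies on the way, which is another measure.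

How high is the climb? The calculation finds a 5.2 kcal/mol barrier in electronic energy above the minimum at the reactant end of the path at ωB97M-V/def2-TZVP//B3LYP-D3(BJ)/def2-SVP in the gas phase. Beside it stands a 5.0 kcal/mol barrier in electronic energy above the minimum at the reactant end of the path at B3LYP-D3(BJ)/def2-SVP in the gas phase. The blind forecast of 20.0 kcal/mol for the barrier in electronic energy above the minimum at the reactant end of the path at B3LYP-D3(BJ)/def2-SVP in the gas phase lies 15.0 kcal/mol over the calculated value.

At which point of the stretch does each of the two silicon-oxygen bonds reach its midway mark? O2-Si1 is half changed at 44% of the stretch of the path in which the bonds change; O4-Si1 is half changed at 60% of that stretch. The blind forecast that the two bonds would change together along the path has the numbers leaning against it: they put O2-Si1 ahead, though not by enough on every measure for a firm call.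

How many stages does the path have? The forecast that the path would run in one stage holds: along the path the bonds change in one stage.

And what remains of O4-Si1 at the far side of the stretch? 99% into the stretch of the path in which the bonds change, the electronic energy at B3LYP-D3(BJ)/def2-SVP in the gas phase stands at 0.7 kcal/mol above the minimum at the reactant end of the path; O2-Si1 is 1.74 Å long (bond order 0.66), O4-Si1 is 2.28 Å long (0.19). For the whole step the calculation reports a 0.6 kcal/mol reaction energy in electronic energy between the minima at the two ends of the path at B3LYP-D3(BJ)/def2-SVP in the gas phase.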